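Which bonds have to be made and broken in `CC(=O)c1ccc[c:3]([O:5]/[C:8](C)=[N:6]/C)c1>>CC(=O)c1ccc[c:3]([N:6](C)[C:8](C)=[O:5])c1`? The bond to be made is C3-N6, between a ring carbon and a nitrogen. The bond to be broken is C3-O5, between that same ring carbon and an oxygen.

The step drawn here, read from left to right, is a Chapman rearrangement.

What is the molecule on the left? It is an aryl imidate, built on a benzene ring that carries an acetyl group. C3 is the ring carbon meta to that acetyl group, and it bears O5. From O5 the chain leads on to C8, the imidate carbon, which has a methyl group of its own. C8 is double-bonded to N6, the imidate nitrogen, and N6 has a methyl group as well.

What is the molecule on the right? It is a tertiary amide in which N6 is the amide nitrogen, bound directly to the ring at C3. C8 is now the amide carbonyl carbon, and O5 is its carbonyl oxygen.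

What becomes of the two bonds in the chain between O5 and N6? The drawing answers this as well. O5-C8 rises to a double bond, and C8-N6 drops to a single bond. One molecule stands on each side of the arrow.

A reaction energy here is the product side's energy less the reactant side's, taken between the reactant and the product, each at its lowest located minimum; everything here is at B3LYP-D3(BJ)/def2-SVP in the gas phase, the geometries and harmonic frequencies too; throughout this class one molecule becomes another; 298.15 K, every species an ideal gas at 1 atm.

The electronic reaction energy of this step, -20.2 kcal/mol, becomes -19.0 kcal/mol in free energy: the correction amounts to +1.2 kcal/mol.

By itself the entropy term is +0.6 kcal/mol: no molecule is gained or lost, so little free motion is traded for vibration or back; the rest of the correction, +0.6 kcal/mol, is zero-point energy and thermal enthalpy.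

Leaving the class aside and counting all 14,077 computed steps in which one molecule becomes another, none larger than 26 non-hydrogen atoms, 0.0 kcal/mol is the median correction, and from -1.7 kcal/mol to +2.8 kcal/mol lie four in five; without a class to go by, the estimate is the electronic reaction energy itself, give or take 2.8 kcal/mol.

+1.0 kcal/mol is the median correction of 151 counted steps of this one class; four in five of them lie from +0.4 kcal/mol to +1.9 kcal/mol; this step's own correction lies inside that range.

With the class known, add 1.0 kcal/mol to a further step's electronic reaction energy to get the one in free energy, with a margin of 0.9 kcal/mol, that range's farthest reach from its median; what the margin covers is the correction's spread, not the error of a reaction energy.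

This step by the coarser rule: -20.2 kcal/mol unchanged, against -19.0 kcal/mol from the calculation, a gap of 1.2 kcal/mol, inside that rule's margin of 2.8 kcal/mol.

The class's rule yields -20.2 kcal/mol plus 1.0 kcal/mol, that is -19.2 kcal/mol, and leaves 0.2 kcal/mol to the computed -19.0 kcal/mol: inside the class's margin of 0.9 kcal/mol; the nearer estimate is the class's.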